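The bonds that have to change are read off the drawn reaction `CC(C)[C:1]1=[CH:2][C:7](=O)[C@@H:5]1Cl>>CC(C)/[C:1]([CH:2]=[C:7]=O)=[CH:5]\Cl`. C7-C5 breaks, C7-C2 rises to a double bond, C1-C5 rises to a double bond, and C2-C1 drops to a single bond. The reactant contains a four-membered ring. Within that ring, C1 carries the isopropyl group, C5 carries the chlorine and C7 carries the oxygen. As drawn, from left to right, this step is an electrocyclic ring opening of a cyclobutenone to a vinylketene. Between these two structures lies one saddle point, yet several correct numbers can carry the name of its barrier. How high is it? Does the kind of energy move that number, and in which direction? From which point on the path is the count begun?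

Energies are given in electronic energy at ωB97M-V/def2-TZVP//B3LYP-D3(BJ)/def2-SVP in the gas phase, unless something else is named, and a barrier is counted from the reactant at its lowest located minimum. On that footing, this step has a barrier of 25.4 kcal/mol in electronic energy above the reactant at its lowest located minimum at ωB97M-V/def2-TZVP//B3LYP-D3(BJ)/def2-SVP in the gas phase. The first correction to the bare electronic energy is the zero-point energy, and the step then has a barrier of 23.7 kcal/mol in electronic energy with zero-point energy above the reactant at its lowest located minimum at ωB97M-V/def2-TZVP//B3LYP-D3(BJ)/def2-SVP in the gas phase. Seen as a shift, going from electronic energy to electronic energy with zero-point energy at B3LYP-D3(BJ)/def2-SVP in the gas phase lowers the barrier, counted from the reactant at its lowest located minimum, by 1.7 kcal/mol. The next kind of energy is enthalpy, which gives a barrier of 23.7 kcal/mol in enthalpy above the reactant at its lowest located minimum at ωB97M-V/def2-TZVP//B3LYP-D3(BJ)/def2-SVP in the gas phase. Harmonic free energy then brings a barrier of 23.9 kcal/mol in free energy (harmonic, 1 atm) above the reactant at its lowest located minimum at ωB97M-V/def2-TZVP//B3LYP-D3(BJ)/def2-SVP in the gas phase. The corresponding shift is also available: going from electronic energy to free energy (harmonic, 1 atm) at B3LYP-D3(BJ)/def2-SVP in the gas phase lowers the barrier, counted from the reactant at its lowest located minimum, by 1.5 kcal/mol. Treating the low modes after Grimme gives a barrier of 23.7 kcal/mol in free energy (low modes after Grimme, 1 atm) above the reactant at its lowest located minimum at ωB97M-V/def2-TZVP//B3LYP-D3(BJ)/def2-SVP in the gas phase. For this treatment, going from electronic energy to free energy (low modes after Grimme, 1 atm) at B3LYP-D3(BJ)/def2-SVP in the gas phase lowers the barrier, counted from the reactant at its lowest located minimum, by 1.7 kcal/mol.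

The standard state of a free energy for a dissolved species is the reference concentration at which that species is taken to be present. On the molar scale, the harmonic treatment gives a barrier of 23.9 kcal/mol in free energy (harmonic, 1 M) above the reactant at its lowest located minimum at ωB97M-V/def2-TZVP//B3LYP-D3(BJ)/def2-SVP in the gas phase. The treatment of the low modes on that scale gives a barrier of 23.7 kcal/mol in free energy (low modes after Grimme, 1 M) above the reactant at its lowest located minimum at ωB97M-V/def2-TZVP//B3LYP-D3(BJ)/def2-SVP in the gas phase.

The starting point remains to be examined. The minimum at the reactant end of the path is a zero of its own, and from this zero the step has a barrier of 25.3 kcal/mol in electronic energy above the minimum at the reactant end of the path at ωB97M-V/def2-TZVP//B3LYP-D3(BJ)/def2-SVP in the gas phase.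

The step leads to the vinylketene `CC(C)/C(C=C=O)=C\Cl`. The path closes with a reaction energy in electronic energy between the minima at the two ends of the path at ωB97M-V/def2-TZVP//B3LYP-D3(BJ)/def2-SVP in the gas phase that comes to 1.5 kcal/mol. The calculation also records a reaction energy in electronic energy between the minima at the two ends of the path at B3LYP-D3(BJ)/def2-SVP in the gas phase that comes to -0.2 kcal/mol.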